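Good morning, everyone; put this reaction in front of you: `CC[C:8](=[O:5])[C@@:6]([O-:2])([CH2:9]c1ccccc1)[O:1]C>>CC[C@@:8]([O-:5])([C:6](=[O:2])[O:1]C)[CH2:9]c1ccccc1`. Start on the left and read off what sits where. C8 is a ketone carbon: it carries an ethyl group and is double-bonded to O5. Right next to it stands C6, which holds three groups apart from C8: the negatively charged O2, the methoxy oxygen O1, and C9, the methylene carbon of a benzyl group. Now the right side. What has moved? The benzyl group: C9 now sits on C8. The formal negative charge stands on O5, and C6, still attached to C8, has become the carbon of a methyl ester group. The stereocentre as drawn is C6 on the left and C8 on the right. The six-membered benzene ring on C9 is drawn alike on both sides, and so are the ethyl group on C8 and the methyl group on O1. As drawn, from left to right, this step is a 1,2-shift of a carbon group in the alkoxide adduct of an aliphatic 1,2-diketone, the migration step of the benzilic ester rearrangement.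

So what must happen to the bonds? You can read that off the drawing. C9-C8 forms and C6-C9 breaks. O2-C6 rises to a double bond, and C8-O5 drops to a single bond. Notice that C9 is the atom shared by the bond that forms and the bond that breaks.

Two conventions for what comes next. Here is one of them: unless something else is named, an energy here is an electronic energy at B3LYP-D3(BJ)/ma-def2-SVP (with p functions on hydrogen) in a conductor-like polarizable continuum model of water and a barrier is counted from the minimum at the reactant end of the path; the geometries were optimised in that medium too. Here is the other: bond orders are Wiberg bond orders in the IAO basis.

Now walk the path from the reactant end, and keep your eye on C9 and its two partners, C6 and C8. 25% of the way along the stretch of the path in which the bonds change, the electronic energy at B3LYP-D3(BJ)/ma-def2-SVP (with p functions on hydrogen) in a conductor-like polarizable continuum model of water lies 12.0 kcal/mol above the minimum at the reactant end of the path; C9-C8 measures 2.44 Å (bond order 0.11), C6-C9 measures 2.06 Å (0.46).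

Where does the transition state lie? The transition state is reached at 28% of the stretch of the path in which the bonds change. And how high does it stand? The calculation gives a barrier that comes to 12.1 kcal/mol in electronic energy above the minimum at the reactant end of the path at B3LYP-D3(BJ)/ma-def2-SVP (with p functions on hydrogen) in a conductor-like polarizable continuum model of water. Beside it stands a barrier that comes to 16.6 kcal/mol in electronic energy above the minimum at the reactant end of the path at ωB97M-V/def2-TZVP//B3LYP-D3(BJ)/ma-def2-SVP (with p functions on hydrogen) in a conductor-like polarizable continuum model of water.

How far have the bond changes come at that saddle point? Judged by how far the bond changes have come at the transition state, 36% on average (under 40% early, over 60% late), the transition state is early; the per cent of the stretch says where it lies on the way, which is another measure.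

Do C6-C9 and C9-C8 change together, or one after the other? Along the path C9-C8 lags behind C6-C9. C6-C9 reaches half of its change at 25% of the stretch of the path in which the bonds change, and C9-C8 reaches half of its change at 72% of that stretch. The path has a single stage.

Go on along the path, and look again at C9-C8 and C6-C9. 97% of the way along the stretch of the path in which the bonds change, the electronic energy at B3LYP-D3(BJ)/ma-def2-SVP (with p functions on hydrogen) in a conductor-like polarizable continuum model of water lies 0.0 kcal/mol above the minimum at the reactant end of the path; C9-C8 measures 1.73 Å (bond order 0.79), C6-C9 measures 2.45 Å (0.04). The path goes on beyond the point at 97% of that stretch: the energy there is still 8.1 kcal/mol above the minimum at the product end of the path. The step has a -8.1 kcal/mol reaction energy in electronic energy between the minima at the two ends of the path at B3LYP-D3(BJ)/ma-def2-SVP (with p functions on hydrogen) in a conductor-like polarizable continuum model of water.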